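`CC/[N+:4]([O-:1])=[CH:5]/c1ccccc1.C[C:2]#[CH:6]`

The question: what does putting a methoxy group on C2 of the alkyne, in place of a methyl group, do to the barrier of this cycloaddition, and what differs at the transition state?

In the nitrone `CC/[N+:4]([O-:1])=[CH:5]/c1ccccc1`, C5 carries a phenyl group and a hydrogen, N4 carries an ethyl group, and O1 sits on N4. C6 of each alkyne carries a hydrogen, and C2 carries the group that varies: `C[C:2]#[CH:6]` in the methyl member, `CO[C:2]#[CH:6]` in the methoxy member. The methyl member runs as `CC/[N+:4]([O-:1])=[CH:5]/c1ccccc1.C[C:2]#[CH:6]>>CC[N:4]1[O:1][CH:6]=[C:2](C)[C@@H:5]1c1ccccc1`, and the methoxy member as `CC/[N+:4]([O-:1])=[CH:5]/c1ccccc1.CO[C:2]#[CH:6]>>CC[N:4]1[O:1][CH:6]=[C:2](OC)[C@@H:5]1c1ccccc1`. C5-C2 and O1-C6 are the two bonds that form, and the product holds a five-membered ring of N4, O1, C6, C2 and C5. The varied group stands directly on C2, an atom of the new C5-C2 bond.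

The forecaster reasoned that the alkyne would act as the donor, with its larger lobe on C6 and the nitrone's acceptor lobe on C5. The forecaster judged the drawn pairing to be the mismatched one in both members. A methoxy group should polarize the alkyne strongly, pushing density onto C6. That polarization would run against the drawn bonds and tax the methoxy member. A methyl group should polarize the alkyne only weakly. The forecaster concluded that the methyl member would have the lower barrier, and it guessed a size for the gap.

The setting, unless another is named: electronic energy, ωB97M-V/def2-TZVP//B3LYP-D3(BJ)/def2-SVP, the gas phase, with a barrier measured from the separated molecules. The blind forecast that the methyl member would have the lower barrier does not hold: the barrier in electronic energy above the separated molecules at ωB97M-V/def2-TZVP//B3LYP-D3(BJ)/def2-SVP in the gas phase for the methyl member, 19.3 kcal/mol, is higher than that for the methoxy member, 17.3 kcal/mol. On the size of the gap, the blind forecast of 2.0 kcal/mol for the gap by which the methyl member would lie below the other, both barriers taken in electronic energy above the separated molecules at ωB97M-V/def2-TZVP//B3LYP-D3(BJ)/def2-SVP in the gas phase, came out 4.0 kcal/mol too large. In the calculation, the barrier in electronic energy above the separated molecules at ωB97M-V/def2-TZVP//B3LYP-D3(BJ)/def2-SVP in the gas phase of the methoxy member lies 2.0 kcal/mol below that of the methyl member. A second pair of barriers stands beside these: the barrier in electronic energy above the separated molecules at B3LYP-D3(BJ)/def2-SVP in the gas phase for the methyl member, 15.2 kcal/mol, is higher than that for the methoxy member, 13.3 kcal/mol.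

Now each transition state. Charges are IAO charges and bond orders are Wiberg bond orders in the IAO basis, at B3LYP-D3(BJ)/def2-SVP. Take the two bonds that join the partners. In the methyl member, O1-C6 and C5-C2 are about equally far along at the transition state of the methyl member. The transition state is early in both members. The two members are about the same in the mean share of their change in bond order that the two forming bonds have made, the charge on C5, the charge on O1 and the synchronicity, all at the transition state. Where the step ends comes next: the reaction energy in electronic energy between the separate, relaxed molecules of the two sides at ωB97M-V/def2-TZVP//B3LYP-D3(BJ)/def2-SVP in the gas phase for the methyl member, -44.2 kcal/mol, is higher than that for the methoxy member, -49.8 kcal/mol.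

The varied group stands on C2, and the charge there is the next thing to look at. The charge on C2 at the transition state of the methoxy member, 0.10 e, is more positive than that at the transition state of the methyl member, -0.08 e. The other alkyne carbon is C6. The charge on C6 at the transition state of the methoxy member, -0.27 e, is more negative than that at the transition state of the methyl member, -0.16 e.

Does the charge on C6 at the transition state go along with the barrier in this pair?

In this pair the lower barrier in electronic energy above the separated molecules at ωB97M-V/def2-TZVP//B3LYP-D3(BJ)/def2-SVP in the gas phase goes with the more negative charge on C6 at the transition state.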